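Two bonds have to be made in `c1ccc([C:1]#[N+:8][S-:7])cc1.C[Si](C)(C)[C:4]#[CH:5]>>C[Si](C)(C)[c:4]1[s:7][n:8][c:1](-c2ccccc2)[cH:5]1`: C1-C5 and S7-C4. No bond is drawn as breaking outright. C1-N8 and C5-C4, each a triple bond on the left, stand as ring bonds on the right. C1 carries the phenyl group and is bonded to N8, which in turn carries S7, so these three atoms form an open chain. The alkyne supplies C4, which bears the trimethylsilyl group, and C5, which bears a hydrogen. In the drawn product, S7 is bonded to the silyl-bearing carbon and C1 to the carbon with the hydrogen, and the chain has closed into a ring through both ends.

The step drawn here, read from left to right, is a 1,3-dipolar cycloaddition of a nitrile sulfide to an alkyne.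

How high is the saddle point that separates these two ends? What becomes of that height when the kind of energy is changed, while the structure of the saddle point stays the same? And where does the step finish?

What follows is electronic energy at ωB97M-V/def2-TZVP on geometries from B3LYP-D3(BJ)/def2-SVP in the gas phase, with each barrier counted from the separated molecules, wherever nothing else is named.

On that footing, the calculation arrives at a barrier that comes to 8.8 kcal/mol above the separated molecules, in electronic energy at ωB97M-V/def2-TZVP//B3LYP-D3(BJ)/def2-SVP in the gas phase. The other kinds of energy come next, in sequence, for this one saddle point. The first stop is a barrier that comes to 9.3 kcal/mol above the separated molecules, in electronic energy with zero-point energy at ωB97M-V/def2-TZVP//B3LYP-D3(BJ)/def2-SVP in the gas phase. Enthalpy is the next kind, and the step shows a barrier that comes to 9.1 kcal/mol above the separated molecules, in enthalpy at ωB97M-V/def2-TZVP//B3LYP-D3(BJ)/def2-SVP in the gas phase. With the harmonic free energy, the saddle point stands at a barrier that comes to 20.6 kcal/mol above the separated molecules, in free energy (harmonic, 1 atm) at ωB97M-V/def2-TZVP//B3LYP-D3(BJ)/def2-SVP in the gas phase. Treating the low modes after Grimme yields a barrier that comes to 21.9 kcal/mol above the separated molecules, in free energy (low modes after Grimme, 1 atm) at ωB97M-V/def2-TZVP//B3LYP-D3(BJ)/def2-SVP in the gas phase.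

One choice remains on this path from bare energy to free energy. The standard state of a free energy for dissolved species is the fixed reference concentration at which every reactant and product is counted. On the molar standard state, the harmonic treatment yields a barrier that comes to 18.7 kcal/mol above the separated molecules, in free energy (harmonic, 1 M) at ωB97M-V/def2-TZVP//B3LYP-D3(BJ)/def2-SVP in the gas phase. The Grimme treatment on that same standard state yields a barrier that comes to 20.0 kcal/mol above the separated molecules, in free energy (low modes after Grimme, 1 M) at ωB97M-V/def2-TZVP//B3LYP-D3(BJ)/def2-SVP in the gas phase.

Beyond the saddle point lies the ring. The step has a reaction energy that comes to -76.1 kcal/mol between the minima at the two ends of the path, in electronic energy at ωB97M-V/def2-TZVP//B3LYP-D3(BJ)/def2-SVP in the gas phase. It also has a reaction energy that comes to -69.1 kcal/mol between the minima at the two ends of the path, in electronic energy at B3LYP-D3(BJ)/def2-SVP in the gas phase.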